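`CO[C:10]1=[C:1](C)[C@@H:4]2[CH:9]=[CH:8][C@@:3]1(C)[O:7][C:11]2=O>>CO[c:10]1[c:3](C)[cH:8][cH:9][cH:4][c:1]1C.O=[C:11]=[O:7]`

`CO[C:10]1=[C:1](C)[C@H:4]2[C:11](=O)[O:7][C@:3]1(C(F)(F)F)[CH:8]=[CH:9]2>>O=[C:11]=[O:7].CO[c:10]1[c:3](C(F)(F)F)[cH:8][cH:9][cH:4][c:1]1C`

As drawn, from left to right, either reaction is a retro-Diels-Alder loss of carbon dioxide from the bicyclic adduct of a 2-pyrone and an alkyne.

What stays the same in both reactions is the frame. The methyl member and the trifluoromethyl member each start from a bicyclic lactone: a six-membered carbon ring with a two-atom ester bridge across it. The bridgeheads are C3 and C4. The ester bridge runs from C3 through O7 to the carbonyl carbon C11, which is joined to C4. The two other bridges are alkenes: C8 and C9 carry only hydrogen, while C10 carries a methoxy group and C1 a methyl group. Two bonds break, C4-C11 and C3-O7, and no bond forms between atoms that were apart in the starting material. O7-C11 rises to a double bond, and C11 departs with its two oxygens as carbon dioxide. The carbon ring of C1, C3, C4, C8, C9 and C10 stays in one piece and ends as a benzene ring. The one group that is changed stands on C3: a methyl group in the methyl member, a trifluoromethyl group in the trifluoromethyl member. That puts it directly on a reacting atom, the carbon that gives up O7. The products are carbon dioxide and a methoxybenzene, with the methoxy carbon C10 flanked by C1 with its methyl group and by C3 with the changed group.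

The kind of energy and the medium stay the same throughout: electronic energy, in the gas phase; for either member a barrier is the height above the reactant at its lowest located minimum; the energies at both levels rest on the geometries optimised at B3LYP-D3(BJ)/def2-SVP; no lower barrier is named where the two lie within 1.0 kcal/mol.

At B3LYP-D3(BJ)/def2-SVP the calculation gives 11.9 kcal/mol for the methyl member and 15.4 kcal/mol for the trifluoromethyl member; the gap is 3.5 kcal/mol, and the lower barrier is the methyl member's.

For the methyl member the barrier at ωB97M-V/def2-TZVP is 16.6 kcal/mol, for the trifluoromethyl member it is 20.8 kcal/mol; between the two lies a gap of 4.2 kcal/mol, the methyl member being the lower.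

The change from B3LYP-D3(BJ)/def2-SVP to ωB97M-V/def2-TZVP moves the methyl member's barrier by +4.7 kcal/mol and the trifluoromethyl member's by +5.4 kcal/mol; with its sign, as the trifluoromethyl member's barrier less the methyl member's, the gap reads +3.5 kcal/mol and then +4.2 kcal/mol: a move of 0.7 kcal/mol.

Among 329 counted pairs that 247 reactions of the class form, the same change of level moves a barrier by 4.9 kcal/mol in the median and a pair's gap by 0.2 kcal/mol, sizes without sign; eight of ten gaps move by 0.4 kcal/mol or less; the order that is called at B3LYP-D3(BJ)/def2-SVP, in 129 pairs, stands at ωB97M-V/def2-TZVP in 118, is turned round in none and is too close to call in 11; the class's count takes in this pair too.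

Where a further pair of the class comes in, take the gap at B3LYP-D3(BJ)/def2-SVP as the estimate of the gap at ωB97M-V/def2-TZVP, usually to within 0.4 kcal/mol; a barrier by itself moves by 4.9 kcal/mol in the median, at least twice as far as a gap (0.2 kcal/mol); what is counted is what the change of level does to a pair's gap, not the error of either level.

This pair's own move of the gap, 0.7 kcal/mol, lies beyond the 0.4 kcal/mol that covers eight cases of ten; the methyl member has the lower barrier at B3LYP-D3(BJ)/def2-SVP and at ωB97M-V/def2-TZVP alike: the order holds.

How often such an estimate holds was counted on some computed cases of the class; for further cases it may hold less often.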